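Which bonds have to be made and which given up in `C1CC1[N+:9](=[CH2:8])[O-:5].COC[N:7]=[CH2:4]>>COC[N:7]1[CH2:8][N:9](C2CC2)[O:5][CH2:4]1`, with C8-N7 and O5-C4 as the new ones?

As drawn, from left to right, this step is a 1,3-dipolar cycloaddition of a nitrone to an imine.

Start with the two new bonds. C8-N7 forms between the methylene carbon of the nitrone and the nitrogen of the imine. O5-C4 forms between the oxygen of the nitrone and the methylene carbon of the imine. No atom leaves its partner in this step. C8-N9 drops to a single bond, and N7-C4 drops to a single bond.

Now look at what carries those atoms. The nitrone is the molecule on the left. Its nitrogen, N9, has a formal positive charge and holds C8 by a double bond, O5 by a single bond, and a cyclopropyl group, a three-membered carbon ring. O5 has the formal negative charge. In the imine, N7 holds C4 by a double bond and also bears a methoxymethyl group. The product on the right is one uncharged molecule, and its five-membered ring runs N7, C8, N9, O5, C4 and back to N7.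

Electronic energies in the gas phase are used throughout; both levels are run on one set of geometries, from B3LYP-D3(BJ)/def2-SVP; a reaction energy is the difference between the separate, relaxed molecules of the two sides.

From B3LYP-D3(BJ)/def2-SVP to ωB97M-V/def2-TZVP this step's reaction energy goes from -26.2 kcal/mol to -28.9 kcal/mol; the shift is -2.7 kcal/mol.

In this class, with 73 steps counted, the shift has a median of -2.9 kcal/mol, eight of ten from -5.4 kcal/mol to -1.5 kcal/mol; this step is among those counted and lies inside that span.

On a further step of the class, the estimate of the reaction energy at ωB97M-V/def2-TZVP is the value at B3LYP-D3(BJ)/def2-SVP less 2.9 kcal/mol; the margin is 2.5 kcal/mol, as far as that span reaches from the median; such a margin covers the move from one level to the other and says nothing of the error left at the second.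

This step by the rule: -26.2 kcal/mol less 2.9 kcal/mol comes to -29.1 kcal/mol, where ωB97M-V/def2-TZVP gives -28.9 kcal/mol; the difference, 0.2 kcal/mol, is inside the margin.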